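Let us begin with the groups at the reacting atoms, so look at the step as drawn: `CC(=O)N(C)[C:2](=[CH2:7])[N-:6][N+:4]#[C:3]c1ccccc1>>CC(=O)N(C)[C:2]1=[N:6][N:4]=[C:3](c2ccccc2)[CH2:7]1`. The step drawn here, read from left to right, is a 1,5-electrocyclisation of an N-vinyl nitrile imine.

What do you see at C3? A phenyl ring on one side and N4 on the other, with a triple bond joining C3 to N4. And at C7? You find a methylene end: two hydrogens on a carbon that is double-bonded to C2. C2 itself carries three partners: C7, N6 and an amide nitrogen, and that amide nitrogen bears a methyl group and an acetyl group. What about the charges in the reactant? N6 has a formal negative charge and N4 a formal positive charge, and these two nitrogens are bonded to each other, so the open chain runs from C7 through C2, N6 and N4 to C3.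

What is the molecule on the right? It is neutral, with no formal charge on any atom, and it holds a five-membered ring with two neighbouring nitrogens. Which bond is new? C3-C7 forms, and it closes the ring. Which bond is gone? The drawing shows no bond broken outright. What you see is a redistribution among the bonds of the chain: C2-C7 drops to a single bond, and N6-C2 rises to a double bond. C3-N4, triple on the left, is drawn double on the right. In the product, C7 is a ring methylene between C2 and C3.

One set of geometries, optimised at B3LYP-D3(BJ)/def2-SVP, serves both levels; a reaction energy is the difference between the reactant and the product, each at its lowest located minimum; all energies are electronic energies in the gas phase. At B3LYP/def2-SVP this step's reaction energy is -44.7 kcal/mol; at B3LYP-D3(BJ)/def2-SVP it is -43.4 kcal/mol: the reaction energy shifts by +1.3 kcal/mol. For this class (133 counted steps), shifts run from -2.1 kcal/mol to -0.7 kcal/mol in eight cases of ten, with a median of -1.5 kcal/mol; among those counted, this step lies over that span. For a further step in this class, the class's rule gives its reaction energy at B3LYP-D3(BJ)/def2-SVP as the one at B3LYP/def2-SVP less 1.5 kcal/mol, allowing 0.8 kcal/mol, as far as that span reaches from the median; such a margin covers the move from one level to the other and says nothing of the error left at the second. For this step the rule yields -44.7 kcal/mol less 1.5 kcal/mol, that is -46.2 kcal/mol, where B3LYP-D3(BJ)/def2-SVP gives -43.4 kcal/mol; 2.8 kcal/mol apart, outside the margin. On the same geometries the more reliable ωB97M-V/def2-TZVP gives this step a reaction energy of -53.7 kcal/mol.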